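In `c1ccc([N-:9][N+:4]#[CH:1])cc1.c1coc([C:6]#[N:3])n1>>c1ccc(-[n:9]2[n:4][cH:1][n:3][c:6]2-c2ncco2)cc1`, a phenyl ring sits on N9, which carries the formal negative charge. Next to it stands N4 with the formal positive charge, triply bonded to C1, and C1 bears one hydrogen. In the partner, the cyano carbon C6 is attached to the oxazole ring at the ring carbon between oxygen and nitrogen, and N3 is the terminal atom of the cyano group. The step drawn here, read from left to right, is a 1,3-dipolar cycloaddition of a nitrile imine to a nitrile. Two bonds form, C1-N3 and N9-C6. C1-N4 and N3-C6, triple as drawn on the left, stand as ring bonds on the right. The product holds a five-membered ring that carries the phenyl group on one ring nitrogen and the oxazole ring on a ring carbon.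

The saddle point and the minima on both sides were optimised at B3LYP-D3(BJ)/def2-SVP, and every other level here is a single point on those structures. How high is the barrier of this step, and how far does that number differ from level to level? What follows is electronic energy at B3LYP-D3(BJ)/def2-SVP in the gas phase wherever nothing else is named, with each barrier counted from the separated molecules.

The shifts come first, taken pair by pair through the four other levels. Going from B3LYP-D3(BJ)/def2-SVP to M06-2X/6-311+G(d,p)//B3LYP-D3(BJ)/def2-SVP, in electronic energy in the gas phase, raises the barrier, counted from the separated molecules, by 3.8 kcal/mol. Within the same pair, going from B3LYP-D3(BJ)/def2-SVP to M06-2X/6-31G(d)//B3LYP-D3(BJ)/def2-SVP, in electronic energy in the gas phase, raises the barrier, counted from the separated molecules, by 3.0 kcal/mol. In the second pair, going from B3LYP-D3(BJ)/def2-SVP to ωB97X-D/6-311+G(d,p)//B3LYP-D3(BJ)/def2-SVP, in electronic energy in the gas phase, raises the barrier, counted from the separated molecules, by 3.7 kcal/mol. For the remaining level, going from B3LYP-D3(BJ)/def2-SVP to ωB97X-D/def2-SVP//B3LYP-D3(BJ)/def2-SVP, in electronic energy in the gas phase, raises the barrier, counted from the separated molecules, by 2.7 kcal/mol.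

What do the barriers themselves come to, in that same order of levels? With the saddle point and the minima on both sides kept as optimised at B3LYP-D3(BJ)/def2-SVP, the barrier in electronic energy above the separated molecules in the gas phase comes to 3.8 kcal/mol at B3LYP-D3(BJ)/def2-SVP, 7.6 kcal/mol at M06-2X/6-311+G(d,p), 6.8 kcal/mol at M06-2X/6-31G(d), 7.5 kcal/mol at ωB97X-D/6-311+G(d,p) and 6.5 kcal/mol at ωB97X-D/def2-SVP.

What remains is the other end of the path, the product, taken in the same order. The step comes with a -82.4 kcal/mol reaction energy in electronic energy between the separate, relaxed molecules of the two sides at B3LYP-D3(BJ)/def2-SVP in the gas phase. Next stands a -84.3 kcal/mol reaction energy in electronic energy between the separate, relaxed molecules of the two sides at M06-2X/6-311+G(d,p)//B3LYP-D3(BJ)/def2-SVP in the gas phase. The calculation then has a -89.1 kcal/mol reaction energy in electronic energy between the separate, relaxed molecules of the two sides at M06-2X/6-31G(d)//B3LYP-D3(BJ)/def2-SVP in the gas phase. The second pair opens with a -86.1 kcal/mol reaction energy in electronic energy between the separate, relaxed molecules of the two sides at ωB97X-D/6-311+G(d,p)//B3LYP-D3(BJ)/def2-SVP in the gas phase. The list closes with a -91.9 kcal/mol reaction energy in electronic energy between the separate, relaxed molecules of the two sides at ωB97X-D/def2-SVP//B3LYP-D3(BJ)/def2-SVP in the gas phase.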